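Start with the drawing in front of you, and ask which groups sit on the reacting atoms: `C[C:8]([O:3][C@@H:5](c1ccc(O)cc1)[CH:9]=[CH2:6])=[CH2:7]>>C[C:8](=[O:3])[CH2:7][CH2:6]/[CH:9]=[CH:5]/c1ccc(O)cc1`. C5 carries the para-hydroxyphenyl group, and it is bonded to O3 and to C9. What about the other side of O3? There C8 carries a methyl group and a double bond to the methylene end C7, while C9 has a double bond to the methylene end C6. What must change? C7-C6 forms and O3-C5 breaks. C8-O3 rises to a double bond and C5-C9 rises to a double bond, while C7-C8 drops to a single bond and C9-C6 drops to a single bond. At the transition state the reacting atoms O3, C5, C9, C6, C7 and C8 form a ring of six atoms, in a boat shape. The step drawn here, read from left to right, is a Claisen-type [3,3]-sigmatropic rearrangement of an allyl vinyl or allyl aryl ether, sulfide or amine.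

From these structures the forecaster reasoned that a boat would cost more than a chair. It also reasoned that the aryl ring on C5 would ease the barrier by stabilising positive charge building there. The forecaster expected a carbonyl plus a conjugated styrene to release energy in place of an enol ether and a terminal alkene.

How high is the climb, then? Unless something else is named, barriers are counted from the reactant at its lowest located minimum and given in electronic energy, in the gas phase, at ωB97M-V/def2-TZVP//B3LYP-D3(BJ)/def2-SVP. For this saddle point the calculation gives a barrier of 32.9 kcal/mol in electronic energy above the reactant at its lowest located minimum at ωB97M-V/def2-TZVP//B3LYP-D3(BJ)/def2-SVP in the gas phase. The blind forecast of 29.0 kcal/mol for the barrier in electronic energy above the reactant at its lowest located minimum at ωB97M-V/def2-TZVP//B3LYP-D3(BJ)/def2-SVP in the gas phase was 3.9 kcal/mol too low.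

You can quote that same saddle point in other kinds of energy. Zero-point energy is the vibrational energy that a molecule keeps even at absolute zero. With that term in place you have a barrier of 31.3 kcal/mol in electronic energy with zero-point energy above the reactant at its lowest located minimum at ωB97M-V/def2-TZVP//B3LYP-D3(BJ)/def2-SVP in the gas phase. Next comes a barrier of 31.2 kcal/mol in enthalpy above the reactant at its lowest located minimum at ωB97M-V/def2-TZVP//B3LYP-D3(BJ)/def2-SVP in the gas phase. Then free energy enters, with a barrier of 31.6 kcal/mol in free energy (harmonic, 1 atm) above the reactant at its lowest located minimum at ωB97M-V/def2-TZVP//B3LYP-D3(BJ)/def2-SVP in the gas phase. What about the low modes? Treated the other way, they give a barrier of 31.5 kcal/mol in free energy (low modes after Grimme, 1 atm) above the reactant at its lowest located minimum at ωB97M-V/def2-TZVP//B3LYP-D3(BJ)/def2-SVP in the gas phase. And the standard state? The harmonic figure becomes a barrier of 31.6 kcal/mol in free energy (harmonic, 1 M) above the reactant at its lowest located minimum at ωB97M-V/def2-TZVP//B3LYP-D3(BJ)/def2-SVP in the gas phase. The figure with the treated low modes becomes a barrier of 31.5 kcal/mol in free energy (low modes after Grimme, 1 M) above the reactant at its lowest located minimum at ωB97M-V/def2-TZVP//B3LYP-D3(BJ)/def2-SVP in the gas phase.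

Now keep the geometries and vary the method. With the saddle point and the minima on both sides kept as optimised at B3LYP-D3(BJ)/def2-SVP, the barrier in electronic energy above the reactant at its lowest located minimum in the gas phase comes to 25.3 kcal/mol at B3LYP-D3(BJ)/def2-SVP, 24.0 kcal/mol at B3LYP-D3(BJ)/6-31G(d), 33.5 kcal/mol at M06-2X/6-311+G(d,p), 27.3 kcal/mol at PBE0-D3(BJ)/def2-TZVP and 32.9 kcal/mol at ωB97M-V/def2-TZVP. Set each one beside the level that made the geometries. With B3LYP-D3(BJ)/def2-SVP as the reference, B3LYP-D3(BJ)/6-31G(d)//B3LYP-D3(BJ)/def2-SVP gives a barrier, counted from the reactant at its lowest located minimum, that is 1.3 kcal/mol lower, in electronic energy in the gas phase. Next, with B3LYP-D3(BJ)/def2-SVP as the reference, PBE0-D3(BJ)/def2-TZVP//B3LYP-D3(BJ)/def2-SVP gives a barrier, counted from the reactant at its lowest located minimum, that is 2.0 kcal/mol higher, in electronic energy in the gas phase. And with B3LYP-D3(BJ)/def2-SVP as the reference, M06-2X/6-311+G(d,p)//B3LYP-D3(BJ)/def2-SVP gives a barrier, counted from the reactant at its lowest located minimum, that is 8.2 kcal/mol higher, in electronic energy in the gas phase.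

The surroundings come last. The barrier, counted from the reactant at its lowest located minimum, falls by 1.3 kcal/mol on the way from the gas phase into a conductor-like polarizable continuum model of toluene, at B3LYP-D3(BJ)/def2-SVP, in electronic energy, and the barrier, counted from the reactant at its lowest located minimum, falls by 1.3 kcal/mol on the way from the gas phase into the SMD (solvation model based on density) continuum model of toluene, at B3LYP-D3(BJ)/def2-SVP, in electronic energy. The barrier, counted from the reactant at its lowest located minimum, falls by 2.4 kcal/mol on the way from the gas phase into a conductor-like polarizable continuum model of acetonitrile, at B3LYP-D3(BJ)/def2-SVP, in electronic energy, and the barrier, counted from the reactant at its lowest located minimum, falls by 2.2 kcal/mol on the way from the gas phase into the SMD (solvation model based on density) continuum model of acetonitrile, at B3LYP-D3(BJ)/def2-SVP, in electronic energy.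

Where does the step lead? The path has a -29.4 kcal/mol reaction energy in electronic energy between the minima at the two ends of the path at B3LYP-D3(BJ)/def2-SVP in the gas phase. It also has a -28.2 kcal/mol reaction energy in electronic energy between the minima at the two ends of the path at ωB97M-V/def2-TZVP//B3LYP-D3(BJ)/def2-SVP in the gas phase. The step has a -21.8 kcal/mol reaction energy in electronic energy between the reactant and the product, each at its lowest located minimum at ωB97M-V/def2-TZVP//B3LYP-D3(BJ)/def2-SVP in the gas phase. The blind forecast of -24.0 kcal/mol for the reaction energy in electronic energy between the reactant and the product, each at its lowest located minimum at ωB97M-V/def2-TZVP//B3LYP-D3(BJ)/def2-SVP in the gas phase was 2.2 kcal/mol too low.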